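`[CH:9]#[N+:4][CH2-:3].O=[N+]([O-])/[CH:7]=[CH:2]/C1CC1`

What changes in this step, atom by atom, and what do its numbers tell me about a further step of the same kind?

On the alkene, the nitro group sits on C7 and the cyclopropyl ring on C2, and the whole step reads `[CH:9]#[N+:4][CH2-:3].O=[N+]([O-])/[CH:7]=[CH:2]/C1CC1>>O=[N+]([O-])[C@@H:7]1[CH:9]=[N:4][CH2:3][C@H:2]1C1CC1`.

The step drawn here, read from left to right, is a 1,3-dipolar cycloaddition of a nitrile ylide to an alkene.

Let us take the left side one molecule at a time. The nitrile ylide `[CH:9]#[N+:4][CH2-:3]` is an open chain of three heavy atoms: C9, with one hydrogen, is triple-bonded to N4, which carries a formal plus charge, and N4 is joined to C3, a methylene end with a formal minus charge. The alkene `O=[N+]([O-])/[CH:7]=[CH:2]/C1CC1` has a double bond between C7 and C2, each with one hydrogen, and its two groups are drawn on opposite sides of that bond.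

The right side holds one molecule, `O=[N+]([O-])[C@@H:7]1[CH:9]=[N:4][CH2:3][C@H:2]1C1CC1`, a five-membered ring with one nitrogen. C9-C7 forms, and C3-C2 forms. C7-C2 drops to a single bond. The ring's carbon-nitrogen double bond stands at C9, in place of the ylide's triple bond, and N4 and C3 carry no formal charge. C7 now bears the nitro group, a hydrogen, C9 and C2. C2 bears the cyclopropyl ring, a hydrogen, C3 and C7. Both are stereocentres.

Each reaction energy is taken between the separate, relaxed molecules of the two sides; only the level of the energy changes: the geometries are those of B3LYP-D3(BJ)/def2-SVP; electronic energies in the gas phase are used throughout. This step's reaction energy reads -67.2 kcal/mol at B3LYP-D3(BJ)/def2-SVP and -73.6 kcal/mol at ωB97M-V/def2-TZVP, a shift of -6.4 kcal/mol. Among the 262 steps counted for this class, the shift has a median of -6.6 kcal/mol, eight of ten from -7.9 kcal/mol to -5.8 kcal/mol; this step, one of those counted, lies inside that span. For a further step of this class, the reaction energy at ωB97M-V/def2-TZVP is estimated as the one at B3LYP-D3(BJ)/def2-SVP less 6.6 kcal/mol, allowing 1.3 kcal/mol, that span's farthest reach from its median; the margin is on the shift between the two levels alone, not on how accurate either level is. On this step: -67.2 kcal/mol less 6.6 kcal/mol gives -73.8 kcal/mol; the value computed at ωB97M-V/def2-TZVP is -73.6 kcal/mol, 0.2 kcal/mol away, inside the margin.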